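`FC(F)(F)OC[C:9]1([Cl:1])[N:6]=[N:2]1>>FC(F)(F)OC[C:9][Cl:1].[N:6]#[N:2]`

`CC(=O)C[C:9]1([Cl:1])[N:6]=[N:2]1>>CC(=O)C[C:9][Cl:1].[N:6]#[N:2]`

The two reactions shown share their class: either one, taken from left to right as drawn, is a loss of dinitrogen from a diazirine to a carbene.

Both reactions start from the same core, a three-membered diazirine ring with a chlorine atom and a methylene carbon on its single ring carbon. In the labels of the drawing, the ring consists of C9, N6 and N2, with a double bond N6-N2, and Cl1 is bonded to C9. On the right-hand side of each reaction stand two separate molecules: dinitrogen, made of N6 and N2, and a carbene, in which C9 has Cl1 and the methylene carbon as its only two neighbours. C9-N6 and C9-N2 break, and with them the ring is gone. The double bond N6-N2 of the left-hand side is a triple bond on the right-hand side. No bond joins a new pair of atoms. The one group that is changed is the substituent on the methylene carbon. In the trifluoromethoxy member that carbon carries the trifluoromethoxy group through its oxygen atom; in the acetyl member it carries the acetyl group through its carbonyl carbon. On both sides the methylene carbon stands between the group and C9, the atom whose bonds to nitrogen break; on the right-hand side the group lies in the carbene.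

Only the medium changes; the reaction energies stay electronic and at B3LYP-D3(BJ)/def2-SVP; in the solvent model no structure is relaxed again: reactants and products stand as optimised in the gas phase; both reaction energies are defined alike: the difference between the separate, relaxed molecules of the two sides, with the left-hand side subtracted; which member has the lower, that is the more negative, reaction energy is said only for differences above 1.0 kcal/mol. The trifluoromethoxy member has a reaction energy of 11.7 kcal/mol in the gas phase, the acetyl member one of 13.7 kcal/mol; the two differ by 2.0 kcal/mol, with the trifluoromethoxy member the lower. Taken in a conductor-like polarizable continuum model of acetonitrile, the reaction energy is 9.7 kcal/mol in the trifluoromethoxy member's case and 12.5 kcal/mol in the acetyl member's; the two differ by 2.8 kcal/mol, with the trifluoromethoxy member the lower. The difference, the acetyl member's reaction energy less the trifluoromethoxy member's, is what a formal exchange would cost or give: the acetyl member's reaction forwards together with the trifluoromethoxy member's backwards. The trifluoromethoxy member's reaction energy shifts by -2.0 kcal/mol between the gas phase and the conductor-like model of acetonitrile; the acetyl member's shifts by -1.2 kcal/mol; that takes the difference from +2.0 kcal/mol to +2.8 kcal/mol: a change of 0.8 kcal/mol. Within the class (75 counted pairs from 57 reactions), this change of medium shifts a reaction energy by 1.6 kcal/mol and the difference within a pair by 0.3 kcal/mol, median sizes; in eight pairs out of ten the difference changes by at most 0.5 kcal/mol; ranking is possible in the gas phase for 55 pairs: in the conductor-like model of acetonitrile the ranking comes out the same in 53, opposite in none, too close to call in 2; this pair was itself counted. Looking ahead to the next pair of this class, the difference in the conductor-like model of acetonitrile can be put equal to the one in the gas phase, a rule that is off by 0.5 kcal/mol or less eight times out of ten; the lower member stays the lower in 53 of 55 pairs that can be ranked; single reaction energies are shifted at least twice as much, 1.6 kcal/mol against 0.3 kcal/mol in the median; the counts compare one setting with the other and give no verdict on the continuum model. This pair: a change of 0.8 kcal/mol in the difference, outside the 0.5 kcal/mol that covers eight pairs in ten; the trifluoromethoxy member stays the lower member, in the gas phase and in the conductor-like model of acetonitrile.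

How often such an estimate holds was counted on some computed cases of the class; for further cases it may hold less often.

On the same geometries the more reliable ωB97M-V/def2-TZVP gives gas-phase reaction energies of +5.5 kcal/mol for the trifluoromethoxy member and +7.5 kcal/mol for the acetyl member.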